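`COC(=O)[C@:8]12[C@@H](C)[C@H](C)[C@H:6]([CH:1]=[CH:3]1)[O:4][C:5]2=O`

The bonds in question are C8-C5 and C6-O4, in the reaction `COC(=O)[C@:8]12[C@@H](C)[C@H](C)[C@H:6]([CH:1]=[CH:3]1)[O:4][C:5]2=O>>COC(=O)[C:8]1=[CH:3][CH:1]=[CH:6][C@@H](C)[C@@H]1C.O=[C:5]=[O:4]`. As drawn, from left to right, this step is a retro-Diels-Alder loss of carbon dioxide from the bicyclic adduct of a 2-pyrone and an alkene. The left side holds one molecule, with C8 and C6 as its two bridgehead carbons. Three bridges of two atoms each join these carbons: C3 and C1, linked by a double bond; C5 and O4, the lactone bridge; and two neighbouring carbons, each carrying one methyl group and one hydrogen. C8 bears the methyl ester group, and its other three bonds run to C3, C5 and one of the methyl-bearing carbons. C6 bears one hydrogen, and its other three bonds run to C1, O4 and the other methyl-bearing carbon. C5 carries a carbonyl oxygen in addition to its single bond to O4, while C1 and C3 carry one hydrogen each. The right side holds two molecules. One is carbon dioxide, made up of C5, O4 and the carbonyl oxygen of C5. The other is a six-membered carbocycle with a conjugated diene, two methyl groups on neighbouring ring carbons and a methyl ester group on one end of the diene. C8-C5 is lost, and C6-O4 is lost. No pair of atoms that is unbonded on the left side is bonded on the right. C8-C3 rises to a double bond, C1-C6 rises to a double bond and O4-C5 rises to a double bond, whereas C3-C1 drops to a single bond. The end carbons of the new diene are C8 and C6. The energies are electronic, in the gas phase; one set of geometries, optimised at B3LYP-D3(BJ)/def2-SVP, serves both levels; by reaction energy is meant the difference between the separate, relaxed molecules of the two sides. This step's reaction energy is -10.0 kcal/mol at B3LYP-D3(BJ)/def2-SVP and -7.7 kcal/mol at ωB97M-V/def2-TZVP; the shift is +2.3 kcal/mol. Within the class, over 384 counted steps, the same change of level shifts the reaction energy by +1.5 kcal/mol in the median, by +0.7 kcal/mol to +2.7 kcal/mol in eight of ten; among those counted, this step lies inside that span. For a further step in this class, the class's rule gives that step's reaction energy at ωB97M-V/def2-TZVP as the one at B3LYP-D3(BJ)/def2-SVP plus 1.5 kcal/mol, give or take 1.2 kcal/mol (how far that span reaches from its median); that margin is on the change of level alone. Applied to this step, the rule turns -10.0 kcal/mol into -8.5 kcal/mol (plus 1.5 kcal/mol), where ωB97M-V/def2-TZVP gives -7.7 kcal/mol, a gap of 0.8 kcal/mol, inside the margin.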